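`CO[C:8]([CH:1]=[CH2:2])=[CH2:7].O=C[C:3](Br)=[CH2:5]`

Two bonds have to be made: C2-C5 forms and C7-C3 forms. Nothing is broken outright in the drawn structures. C2-C1 drops to a single bond, C8-C7 drops to a single bond and C5-C3 drops to a single bond, while C1-C8 rises to a double bond.

The whole step is `CO[C:8]([CH:1]=[CH2:2])=[CH2:7].O=C[C:3](Br)=[CH2:5]>>CO[C:8]1=[CH:1][CH2:2][CH2:5][C@@:3](Br)(C=O)[CH2:7]1`. The diene `[CH2:2]=[CH:1][C:8](=[CH2:7])OC` carries its methoxy group on C8, between the vinyl end C1, C2 and the methylene end C7. Its partner `[CH2:5]=[C:3](Br)C=O` has bromine and the aldehyde group both on C3, and C5 is its methylene end. The methylene end C2 of the diene meets C5, and C7 meets the carbon that bears bromine. The product `CO[C:8]1=[CH:1][CH2:2][CH2:5][C@@:3](Br)(C=O)[CH2:7]1` is a cyclohexene in which C3 has become a stereocentre. At the saddle point the reacting atoms form a ring of six atoms, the diene is s-cis and the approach is endo.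

What must be known before any height is quoted? A barrier is a number at some level, counted from some starting point. Here is the convention: the level is B3LYP-D3(BJ)/def2-SVP in the gas phase and the energies are given in electronic energy, unless something else is named; a barrier is counted from the separated molecules. The saddle point and the minima on both sides were optimised at that level; each other level is a single point on those geometries.

The sceptic's questions are then plain. How many kcal/mol does the barrier of this step differ when the level is exchanged? Which way does each exchange go? Does a change of basis set matter for this saddle point?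

The shifts come before the heights. Take the exchange of level one name at a time. As the calculation has it, going from B3LYP-D3(BJ)/def2-SVP to M06-2X/6-31G(d)//B3LYP-D3(BJ)/def2-SVP, in electronic energy in the gas phase, raises the barrier, counted from the separated molecules, by 3.7 kcal/mol. Next comes another functional in the basis set of the geometry: going from B3LYP-D3(BJ)/def2-SVP to ωB97X-D/def2-SVP//B3LYP-D3(BJ)/def2-SVP, in electronic energy in the gas phase, raises the barrier, counted from the separated molecules, by 4.5 kcal/mol. Then the basis set is exchanged as well, and going from B3LYP-D3(BJ)/def2-SVP to ωB97X-D/def2-TZVP//B3LYP-D3(BJ)/def2-SVP, in electronic energy in the gas phase, raises the barrier, counted from the separated molecules, by 8.1 kcal/mol.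

What are the heights themselves, in the same order of levels? On the computed surface, with the saddle point and the minima on both sides kept as optimised at B3LYP-D3(BJ)/def2-SVP, the barrier in electronic energy above the separated molecules in the gas phase comes to 8.4 kcal/mol at B3LYP-D3(BJ)/def2-SVP, 12.0 kcal/mol at M06-2X/6-31G(d), 12.9 kcal/mol at ωB97X-D/def2-SVP and 16.5 kcal/mol at ωB97X-D/def2-TZVP.

What does the step give back once both bonds are closed? At the geometry's own level the answer is a reaction energy in electronic energy between the separate, relaxed molecules of the two sides at B3LYP-D3(BJ)/def2-SVP in the gas phase that comes to -49.1 kcal/mol. The single points then bring a reaction energy in electronic energy between the separate, relaxed molecules of the two sides at M06-2X/6-31G(d)//B3LYP-D3(BJ)/def2-SVP in the gas phase that comes to -53.7 kcal/mol. After it stands a reaction energy in electronic energy between the separate, relaxed molecules of the two sides at ωB97X-D/def2-SVP//B3LYP-D3(BJ)/def2-SVP in the gas phase that comes to -55.4 kcal/mol. The series closes with a reaction energy in electronic energy between the separate, relaxed molecules of the two sides at ωB97X-D/def2-TZVP//B3LYP-D3(BJ)/def2-SVP in the gas phase that comes to -47.9 kcal/mol.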